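`c1[cH:9][c:3](cc(C(=O)O)c1O)-[n:6]1[c:2]([cH:1]c2CCCCc12)-[c:5]1[c:4]([O:11]C)ccc[cH:8]1`

Start with the bond C5-C2, which joins a benzene ring to a five-membered ring holding N6. Here is the whole molecule, labels and all: `c1[cH:9][c:3](cc(C(=O)O)c1O)-[n:6]1[c:2]([cH:1]c2CCCCc12)-[c:5]1[c:4]([O:11]C)ccc[cH:8]1`

The motion is a rotation around the bond linking two aromatic rings, through the flat form. What stands on each side of that bond? Around C5-C2, C4 bears a methoxy group, C8 bears a hydrogen, N6 bears an aryl ring and C1 bears a hydrogen. OrbMol v2 (a neural network potential) yielded both energies and geometries. As the benzene ring swings round, which atoms have to meet? In the flat form C4 lines up with C1, and C8 with N6. A second flat form, C4 beside N6, was left out.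

The forecaster looked at this drawing and reasoned from the neighbours of the moving bond. The forecaster noted that a five-membered ring splays its substituents outward, which promised milder crowding than in a comparable six-membered biaryl. On the C1 side, the methoxy oxygen was judged only mildly repulsive against H1, and perhaps partly offset by a weak attraction to that polarised hydrogen, with the methyl group pointing away. The harder contact was placed on the other side, where H8 was pushed against the aryl ring on N6; that ring could turn almost upright to the five-membered ring, letting H8 meet C3 and the ring's face, at a fair cost eased by small in-plane bending. The flat form was also thought to give up the offset contact between the neighbouring aryl rings while winning back some conjugation with the electron-rich benzene ring, and the distant acid, hydroxyl and saturated ring were set aside. The aryl group and the methoxy group together seemed to forbid a near-flat start, and a clear twist was forecast. With only one real ortho substituent, and that one facing the small side, the forecaster settled on a modest barrier.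

Now follow the calculation from the first minimum across the transition state to the second minimum. The potential was built to copy ωB97M-V in def2-TZVPD. How far does the bond turn? The twist about C5-C2 reads 1° at the saddle point, against about 50° in the first minimum and about 50° in the second minimum, and at the saddle point the torsion C4-C5-C2-N6 comes to -179°. The forecast of 55° for the twist at the start was about 5° too wide. Does C5-C2 itself give way? C5-C2 measures 1.48 Å at the saddle, against 1.47 Å in the first minimum and 1.47 Å in the second minimum, and the angle C4-C5-C2 is 121° at all three points. What happens at the two contacts? Where C4 passes C1, the nearest approach is O11···H1 at 2.14 Å, and where C8 passes N6, H8···C3 closes to 2.23 Å at the saddle point. Does anything else move? A turn about N6-C3 comes with the motion. What does the whole turn cost? Counting starts at the starting minimum, in gas-phase electronic energy. The path crosses a saddle point 5.3 kcal/mol above the start. The path started from one starting conformer. How did the forecast do on that figure? For the barrier the forecast was 6.0 kcal/mol, 0.7 kcal/mol too high. How do the two ends compare? End minus start is 0.4 kcal/mol, too little to call one the lower.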